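Which molecules stand on each side of the step `C[N+:1](C)([CH2-:7])[CH2:4][CH2:5]C1CC1>>C[N:1](C)[CH3:7].C1CC1[CH:5]=[CH2:4]`, and which bonds between the named atoms are new or gone?

N1 carries a positive formal charge and four carbon substituents: two methyl groups, the methylene carbon C7 with a negative formal charge, and the methylene carbon C4; next to C4 stands C5, which bears H5 and a cyclopropyl group. As drawn, from left to right, this step is an alpha',beta elimination of a free ammonium ylide over five centres, the ylide carbon taking the beta hydrogen, giving an alkene and a tertiary amine.

The one reactant is the neutral ylide `[CH2-:7][N+:1](C)(C)[CH2:4][CH2:5]C1CC1`, with its two formal charges on the adjacent atoms N1 and C7. The product side holds two separate molecules, both free of formal charges: trimethylamine, `C[N:1](C)[CH3:7]`, and vinylcyclopropane, `[CH2:4]=[CH:5]C1CC1`. H5-C7 is the new bond, and C7 becomes the third methyl group on N1. H5-C5 and C4-N1 are the two bonds that break. C5-C4 rises to a double bond, and C5 now carries one hydrogen beside the cyclopropyl group, while C4 is the terminal methylene carbon of the alkene.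

The two levels differ in how the energy is computed, not in the structures: the geometries are those of B3LYP-D3(BJ)/def2-SVP; a reaction energy is the difference between the separate, relaxed molecules of the two sides; electronic energies in the gas phase are used throughout. At B3LYP-D3(BJ)/def2-SVP this step's reaction energy is -41.7 kcal/mol; at B3LYP-D3(BJ)/def2-TZVP it is -42.7 kcal/mol: a shift of -1.0 kcal/mol. Within the class, over 35 counted steps, the median shift is -2.2 kcal/mol and eight of ten fall between -3.3 kcal/mol and -1.0 kcal/mol; among those counted, this step lies at the upper end of that span. Given a further step of the class, the estimate of the reaction energy at B3LYP-D3(BJ)/def2-TZVP is the value at B3LYP-D3(BJ)/def2-SVP less 2.2 kcal/mol, with a margin of 1.2 kcal/mol, that span's farthest reach from its median; the margin tells how well the one level can stand in for the other in this class, not how accurate either is; the margin, 1.2 kcal/mol, is more than half of the median's 2.2 kcal/mol: the rule tells which way the reaction energy shifts rather than by how much. Worked on this step, -41.7 kcal/mol less 2.2 kcal/mol makes -43.9 kcal/mol, against -42.7 kcal/mol at B3LYP-D3(BJ)/def2-TZVP, 1.2 kcal/mol away, inside the margin; if the 2.2 kcal/mol is left out, the gap comes to 1.0 kcal/mol, which is less: this step fares better without the rule.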